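Which groups sit on the reacting atoms of `CC[C:8](C)=[C:9]=O.CC[C:4](C)=[C:1]=O>>CC[C@@:8]1(C)[C:9](=O)[C@:4](C)(CC)[C:1]1=O`? On the left stand two molecules of one compound, `CCC(C)=C=O`. In the one, C8 bears a methyl group and an ethyl group and is doubly bonded to C9, and C9 carries a doubly bonded oxygen. In the other, C4 bears a methyl group and an ethyl group and is doubly bonded to C1, and C1 carries a doubly bonded oxygen.

As drawn, from left to right, this step is a [2+2] cycloaddition of two ketenes to a cyclobutane-1,3-dione.

Which bonds are new on the product side? Two bonds form, C8-C1 and C9-C4. Each joins an alkyl-bearing carbon of one ketene to an oxygen-bearing carbon of the other.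

Which bonds are gone? No sigma link between two atoms is lost as drawn. C8-C9 drops to a single bond, and C4-C1 drops to a single bond.

What stands on the right? The product, `CC[C@:8]1(C)[C:1](=O)[C@@:4](C)(CC)[C:9]1=O`, is a ring of four carbon atoms. Round the ring the atoms run C8, C9, C4, C1. C8 and C4 have no bond to each other, and C9 and C1 have none either. The product is drawn with a defined configuration at C8 and at C4.

All energies are electronic energies in the gas phase; a reaction energy is the difference between the separate, relaxed molecules of the two sides; both levels are run on one set of geometries, from B3LYP-D3(BJ)/def2-SVP. This step's reaction energy reads -33.7 kcal/mol at B3LYP-D3(BJ)/def2-SVP and -26.4 kcal/mol at B3LYP-D3(BJ)/def2-TZVP; that is a shift of +7.3 kcal/mol. For this class (52 counted steps), shifts run from +6.0 kcal/mol to +8.0 kcal/mol in eight cases of ten, with a median of +6.9 kcal/mol; this step is among those counted and lies inside that span. As to a further step of the class, add 6.9 kcal/mol to its reaction energy at B3LYP-D3(BJ)/def2-SVP to estimate the one at B3LYP-D3(BJ)/def2-TZVP, give or take 1.1 kcal/mol, that span's farthest reach from its median; the margin tells how well the one level can stand in for the other in this class, not how accurate either is. For this step the rule yields -33.7 kcal/mol plus 6.9 kcal/mol, that is -26.8 kcal/mol; the calculation at B3LYP-D3(BJ)/def2-TZVP has -26.4 kcal/mol, 0.4 kcal/mol away, inside the margin. On the same geometries the more reliable ωB97M-V/def2-TZVP gives this step a reaction energy of -34.4 kcal/mol.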